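`C[C:1]([CH:5]=[CH2:4])=[CH2:3].Brc1ccc(C[CH:2]=[O:9])cc1`

What does exchanging the 4-bromophenyl group of the aldehyde for a 2-furyl group do to its ring-forming addition to a diene, at the barrier, at the transition state and at the end of the step?

Both reactions keep the diene `[CH2:4]=[CH:5][C:1](=[CH2:3])C`, the aldehyde carbon C2 with its oxygen O9, the methylene arm on C2, and the bonds that change as drawn. C3-C2 forms and C4-O9 forms, closing a six-membered ring that holds C1, C5, C4, O9, C2 and C3. C2-O9 drops to a single bond, C1-C5 rises to a double bond, and C3-C1 and C5-C4 drop to single bonds. Drawn out, the 4-bromophenyl member is `C[C:1]([CH:5]=[CH2:4])=[CH2:3].Brc1ccc(C[CH:2]=[O:9])cc1>>C[C:1]1=[CH:5][CH2:4][O:9][C@@H:2](Cc2ccc(Br)cc2)[CH2:3]1` and the 2-furyl member is `C[C:1]([CH:5]=[CH2:4])=[CH2:3].c1coc(C[CH:2]=[O:9])c1>>C[C:1]1=[CH:5][CH2:4][O:9][C@H:2](Cc2ccco2)[CH2:3]1`.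

The two differ in the ring at the end of the methylene arm: a six-membered carbon ring bearing bromine in `[O:9]=[CH:2]Cc1ccc(Br)cc1`, a five-membered ring holding oxygen in `[O:9]=[CH:2]Cc1ccco1`. That ring stands on the methylene carbon, and the methylene carbon stands on C2. The change is on no atom that gains a bond, but on a neighbour of one. How high is the barrier in each member, how far have the forming bonds come at the transition state, and where does each step end?

For the energies, here the level is ωB97M-V/def2-TZVP//B3LYP-D3(BJ)/def2-SVP in the gas phase, energies are told in electronic energy and a barrier is measured from the separated molecules, save where something else is named. In the calculation, from the 2-furyl member to the 4-bromophenyl member the barrier in electronic energy above the separated molecules at ωB97M-V/def2-TZVP//B3LYP-D3(BJ)/def2-SVP in the gas phase goes up by 1.6 kcal/mol, from 22.8 kcal/mol to 24.4 kcal/mol.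

Now the transition states, where the bond orders are of Wiberg's kind, in the IAO basis, at B3LYP-D3(BJ)/def2-SVP. The arm stands on C2. The bond to ask about is C3-C2, and then C4-O9, whose oxygen is the partner of C2 in the aldehyde. How far has each come in the two members? The two members are about the same in the mean share of their change in bond order that the two forming bonds have made, the share of its change in bond order that C3-C2 has made, the share of its change in bond order that C4-O9 has made and the synchronicity, all at the transition state. On the place of the saddle point along the path, the transition state is central in both members.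

And the end of the step? The reaction energy in electronic energy between the separate, relaxed molecules of the two sides at ωB97M-V/def2-TZVP//B3LYP-D3(BJ)/def2-SVP in the gas phase for the 2-furyl member, -30.1 kcal/mol, and that for the 4-bromophenyl member, -29.4 kcal/mol, are about the same.

A second pair of barriers stands beside the first: the barrier in electronic energy above the separated molecules at B3LYP-D3(BJ)/def2-SVP in the gas phase for the 2-furyl member, 17.8 kcal/mol, and that for the 4-bromophenyl member, 18.5 kcal/mol, are about the same.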